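A: One group changes between these two structures. The acetoxy member, `CC(=O)Oc1ccc(OC(C)=S)cc1`, has an acetoxy group on the ring, and the trifluoroacetyl member, `CC(=S)Oc1ccc(C(=O)C(F)(F)F)cc1`, has a trifluoroacetyl group in the same ring position.

B: And the reacting part, is it the same in both?

A: Yes. Here is the step, drawn for the acetoxy member: `CC(=O)Oc1cc[c:1]([O:8][C:2](C)=[S:9])cc1>>CC(=O)Oc1cc[c:1]([S:9][C:2](C)=[O:8])cc1`. C1-S9 forms and C1-O8 breaks. O8 and S9 both stay on C2, where C2-S9 drops to a single bond and O8-C2 rises to a double bond. The changed group stands on the ring carbon across from C1, on no atom that gains or loses a bond and on no neighbour of one.

B: That leaves three open questions. How high is each barrier? How do the two bonds at C1 stand at each transition state? What charge sits on the reacting atoms there?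

A: For the energies, the level is ωB97M-V/def2-TZVP//B3LYP-D3(BJ)/def2-SVP in the gas phase, the energies are given in electronic energy and a barrier is counted from the minimum at the reactant end of the path, unless something else is named. In the calculation, going from the trifluoroacetyl member to the acetoxy member raises the barrier in electronic energy above the minimum at the reactant end of the path at ωB97M-V/def2-TZVP//B3LYP-D3(BJ)/def2-SVP in the gas phase by 5.0 kcal/mol, from 39.8 kcal/mol to 44.8 kcal/mol.

B: How do the two barriers look at the level used for the geometries?

A: The calculation gives a 38.2 kcal/mol barrier in electronic energy above the minimum at the reactant end of the path at B3LYP-D3(BJ)/def2-SVP in the gas phase for the trifluoroacetyl member. Beside it stands a 42.5 kcal/mol barrier in electronic energy above the minimum at the reactant end of the path at B3LYP-D3(BJ)/def2-SVP in the gas phase for the acetoxy member.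

B: Now the transition states. Start at C1, the atom that changes partner: how do C1-O8 and C1-S9 stand against each other?

A: For the bonds and charges, by bond order is meant the Wiberg bond order in the IAO basis, by charge the IAO charge, at B3LYP-D3(BJ)/def2-SVP. In the acetoxy member, at the transition state of the acetoxy member, C1-O8 and C1-S9 are about equally far along. Across the pair, the transition state is central in both members. Setting the members side by side, the two members are about the same in the mean share of their change in bond order that the two forming and breaking bonds have made, the charge on O8 and the synchronicity, all at the transition state.

B: Where does the step end in each member?

A: Over the whole step, the reaction energy in electronic energy between the minima at the two ends of the path at ωB97M-V/def2-TZVP//B3LYP-D3(BJ)/def2-SVP in the gas phase for the trifluoroacetyl member, -11.4 kcal/mol, and that for the acetoxy member, -11.6 kcal/mol, are about the same.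

B: What about the charges on the atoms that make the new bond, carbon and then sulfur?

A: At the carbon, the calculation shows C1 with a charge of 0.15 e at the transition state of the acetoxy member, and next to it C1 with a charge of 0.17 e at the transition state of the trifluoroacetyl member. For the sulfur, the charge on S9 at the transition state of the trifluoroacetyl member, 0.01 e, is more positive than that at the transition state of the acetoxy member, -0.04 e.

B: Does the charge on S9 go along with the barrier here?

A: In this pair the lower barrier in electronic energy above the minimum at the reactant end of the path at ωB97M-V/def2-TZVP//B3LYP-D3(BJ)/def2-SVP in the gas phase goes with the more positive charge on S9 at the transition state.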